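What could a forecaster see here? It saw the structures and the bonds that change, and it saw no number of the calculation. The reaction as drawn is `[C@@H]1(NC(c2c(ccc(c2)OC)O)=O)C[C@H]2CCC[C@H]([N:1]2CC1)C.c1c(ccc(c1)F)[CH2:3][Br:6]>>COc1ccc(O)c(C(=O)N[C@H]2CC[N@+:1]3([CH2:3]c4ccc(F)cc4)[C@H](CCC[C@H]3C)C2)c1.[Br-:6]`. The change drawn is a displacement of halide from an alkyl halide by a tertiary amine. The substrate carries a ring nitrogen, N1, bonded to three carbons and shared by two rings. The fluorobenzyl bromide carries C3, a methylene carbon between its ring and Br6. The bond N1-C3 forms and the bond C3-Br6 breaks. In the products N1 bears a positive charge and bromide stands as an ion.

What would a reader of these structures have to weigh? The forecaster reasoned that two neutral molecules must separate charge here with nothing around them to help. It thought the aromatic ring should aid C3 during inversion. The forecaster judged that the branched carbons beside N1 would add to the barrier. Bringing two molecules together should cost further free energy on top of the electronic barrier. The forecaster expected C3-Br6 to be strongly stretched at the saddle point, reflecting the charge developing there. The forecaster expected N1-C3 to be fairly advanced as well, but it should be kept long by the loose carbon and the branching around N1.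

Which numbers can test all this? The source of geometries and energies is a neural network potential, OrbMol v2. Throughout, barriers start from the isolated molecules, as gas-phase free energy (low modes treated after Grimme, 1 atm and 298 K), save where noted.

So how high does the barrier lie? The computation yields a barrier of 40.9 kcal/mol. The blind forecast of 27.0 kcal/mol for the barrier lay 13.9 kcal/mol too low. The path started from one initial conformer.

Next, what does the saddle point look like? The three atoms at the reacting centre make an angle N1-C3-Br6 of 152° in the transition state. GFN2-xTB yielded charges and Wiberg bond orders. How much of each bond exists in that picture? The optimised structure has a bond order of 0.37 for N1-C3 in the transition state and a bond order of 0.41 for C3-Br6.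

And what is the distance between N1 and C3? The computed structures have an N1-C3 distance of 1.54 Å at the end of the path and N1-C3 measuring 2.01 Å at the saddle. The guess of 2.10 Å for N1-C3 lay 0.09 Å too long.

What remains to be known is the distance to the leaving bromine. Here the structures show C3-Br6 measuring 1.96 Å at the path's reactant end and C3-Br6 measuring 2.67 Å in the transition structure. The forecast of 2.55 Å for C3-Br6 ended up 0.12 Å too short. The potential approximates ωB97M-V in def2-TZVPD.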